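In `[CH:3]#[N+:5][CH2-:8].CN(C)[CH:2]=[CH2:7]>>CN(C)[C@@H:2]1[CH:3]=[N:5][CH2:8][CH2:7]1`, the alkene carries a dimethylamino group and one hydrogen on C2, while C7 is a methylene end with two hydrogens. In the ylide, C3 bears one hydrogen and is triply bonded to the positively charged N5, and C8 is a methylene end with the negative formal charge.

As drawn, from left to right, this step is a 1,3-dipolar cycloaddition of a nitrile ylide to an alkene.

The two ylide carbons flanking N5 join the two alkene carbons: C3-C2 is one new bond and C8-C7 is the other. C2-C7 drops to a single bond, and no bond breaks as drawn. The carbon-nitrogen triple bond of the ylide stands as a double bond in the product. The product, `CN(C)[C@@H:2]1[CH:3]=[N:5][CH2:8][CH2:7]1`, is a single five-membered ring with one nitrogen in it, and it carries no formal charges. C2 is a ring atom bearing the dimethylamino group, and the product is drawn with a defined configuration there.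

The energies are electronic, in the gas phase; by reaction energy is meant the difference between the separate, relaxed molecules of the two sides; the geometries come from B3LYP-D3(BJ)/def2-SVP and stay the same at both levels. This step's reaction energy is -62.7 kcal/mol at B3LYP-D3(BJ)/def2-SVP and -58.5 kcal/mol at B3LYP-D3(BJ)/def2-TZVP; that is a shift of +4.2 kcal/mol. Among the 262 steps counted for this class, the same change of level shifts the reaction energy by +4.9 kcal/mol in the median, by +4.1 kcal/mol to +5.8 kcal/mol in eight of ten; this step, one of those counted, lies inside that span. As to a further step of the class, the reaction energy at B3LYP-D3(BJ)/def2-TZVP is estimated as the one at B3LYP-D3(BJ)/def2-SVP plus 4.9 kcal/mol, with a margin of 0.9 kcal/mol, that span's farthest reach from its median; the margin is on the shift between the two levels alone, not on how accurate either level is. For this step the rule yields -62.7 kcal/mol plus 4.9 kcal/mol, that is -57.8 kcal/mol, against -58.5 kcal/mol at B3LYP-D3(BJ)/def2-TZVP; 0.7 kcal/mol apart, inside the margin. B3LYP-D3(BJ)/def2-TZVP puts this step's reaction energy too high: on the same geometries ωB97M-V/def2-TZVP gives -69.9 kcal/mol.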